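Whoever reasons about this step from the drawing alone can see the structures, the list of bonds that change, the level and the medium. No computed energy, distance, bond order or charge is in view. The step is `C/[C:2](C1CC1)=[S+:4]\[O-:6].FC(F)(F)[C:3]#[CH:7]>>C[C@@:2]1(C2CC2)[S:4][O:6][CH:7]=[C:3]1C(F)(F)F`. The step drawn here, read from left to right, is a 1,3-dipolar cycloaddition of a sulfine (a thiocarbonyl oxide) to an alkyne. Partner A is `C/[C:2](=[S+:4]\[O-:6])C1CC1`, which bears C2, S4 and O6, and partner B is `[CH:7]#[C:3]C(F)(F)F`, which bears C3 and C7.

The drawing already gives a good deal. In partner A, C2 carries a methyl group and a cyclopropyl group and is doubly bonded to S4. S4 carries a formal positive charge and is bonded to O6, which carries a formal negative charge. In partner B, C3 carries the trifluoromethyl group and is triply bonded to C7, the terminal carbon with its hydrogen. In the product a five-membered ring of C2, S4, O6, C7 and C3 has closed. C2-C3 and O6-C7 are the two new bonds, C2-S4 drops to a single bond, and C3-C7 is drawn as a double bond of the ring.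

The forecaster reasoned that the trifluoromethyl group on C3 would leave the alkyne electron-poor and make C7 its more electrophilic end. It reasoned that O6 with its negative charge should be the most nucleophilic site of partner A, so O6-C7 should be short at the transition state. The forecaster judged that C2 with its methyl and cyclopropyl groups and C3 with its trifluoromethyl group would make an unfavourable contact, so C2-C3 should stay long. The forecaster thought that a reactive dipole meeting a matched alkyne should keep the barrier down, while the unfavourable C2-C3 contact and the lost conjugation in partner A should push it up. The forecaster pictured one bond partly formed and the other still long at the transition state. It concluded that this point should sit roughly midway along the path, a position it would call central.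

The geometry comes first. The optimised saddle point has an O6-C7 distance of 1.96 Å at the transition state, set against an O6-C7 distance of 1.34 Å at the product end of the path. For this distance, the blind forecast of 2.02 Å for O6-C7 at the transition state came out 0.06 Å too long, which counts as a hit. The carbon-carbon contact stands at a C2-C3 distance of 2.47 Å, set against a C2-C3 distance of 1.53 Å at the product end of the path. The blind forecast of 2.40 Å for C2-C3 at the transition state came out 0.07 Å too short, which counts as a hit.

How far the bonds have come is a question of electronic structure, and here the charges are IAO charges and the bond orders are of Wiberg's kind, in the IAO basis, at B3LYP-D3(BJ)/def2-SVP. Charge passes between the two molecules: partner A has given up 0.12 e of charge at the transition state, and partner B has taken up 0.12 e of charge at the transition state. The two bonds being made show O6-C7 with a bond order of 0.39 at the transition state and C2-C3 with a bond order of 0.23. The remaining three changing bonds appear as C2-S4 with a bond order of 1.33, C3-C7 with a bond order of 2.45 and S4-O6 with a bond order of 1.10. Measured against the whole change, O6-C7 stands at 33% of its change in bond order, and C2-C3 stands at 23% of its change in bond order. On average the two forming bonds stand at 28% of their change in bond order, and the computed structure has a synchronicity of 0.83 at the transition state. The blind forecast that the transition state would be central does not hold: the transition state is early.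

Next comes the course of the path itself: along the path the bonds change in one stage. The energies remain, and for them what follows is electronic energy at PBE0-D3(BJ)/def2-TZVP on geometries from B3LYP-D3(BJ)/def2-SVP in the gas phase wherever nothing else is named, with each barrier counted from the separated molecules. Between the two ends of the step stands a reaction energy of -57.1 kcal/mol in electronic energy between the separate, relaxed molecules of the two sides at PBE0-D3(BJ)/def2-TZVP//B3LYP-D3(BJ)/def2-SVP in the gas phase. The continuum media enter at the smaller basis. Going from the gas phase to the SMD (solvation model based on density) continuum model of toluene at B3LYP-D3(BJ)/def2-SVP, in electronic energy, raises the barrier, counted from the separated molecules, by 1.7 kcal/mol. Going from the gas phase to the SMD (solvation model based on density) continuum model of acetonitrile at B3LYP-D3(BJ)/def2-SVP, in electronic energy, raises the barrier, counted from the separated molecules, by 2.7 kcal/mol. Back in the gas phase, the height of the saddle point can be compared across methods. The barrier in electronic energy above the separated molecules in the gas phase, always with the saddle point and the minima on both sides as optimised at B3LYP-D3(BJ)/def2-SVP, comes to 7.3 kcal/mol at B3LYP-D3(BJ)/def2-SVP, 18.6 kcal/mol at M06-2X/def2-TZVP, 7.5 kcal/mol at PBE0-D3(BJ)/def2-SVP, 18.2 kcal/mol at ωB97M-V/def2-TZVP and 16.5 kcal/mol at PBE0-D3(BJ)/def2-TZVP. The blind forecast of 18.0 kcal/mol for the barrier in electronic energy above the separated molecules at PBE0-D3(BJ)/def2-TZVP//B3LYP-D3(BJ)/def2-SVP in the gas phase came out 1.5 kcal/mol too high, which counts as a hit.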